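A: Start with the drawings. `CC(=O)N(C)[C:7]([CH2:9][O:4][CH:3]=[CH2:8])=[CH2:5]` and `OC[C:7]([CH2:9][O:4][CH:3]=[CH2:8])=[CH2:5]` share one chain of six atoms: C8, C3, O4, C9, C7, C5. The one difference is the group on C7, acetyl(methyl)amino in the first and hydroxymethyl in the second.

B: Does that group sit on an atom that gains or loses a bond?

A: C7 neither forms nor breaks a bond. It stands next to both atoms that do: C5, where C8-C5 forms, and C9, where O4-C9 breaks. The whole step for the first member is `CC(=O)N(C)[C:7]([CH2:9][O:4][CH:3]=[CH2:8])=[CH2:5]>>CC(=O)N(C)[C:7](=[CH2:9])[CH2:5][CH2:8][CH:3]=[O:4]`.

B: Two questions, then. How high is the barrier in each member? And how far has each of those two bonds come at the transition state?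

A: Energies need their convention: the level is ωB97M-V/def2-TZVP//B3LYP-D3(BJ)/def2-SVP in the gas phase and the energies are given in electronic energy, unless something else is named; a barrier is counted from the reactant at its lowest located minimum. For the barrier, from the hydroxymethyl member to the acetyl(methyl)amino member the barrier in electronic energy above the reactant at its lowest located minimum at ωB97M-V/def2-TZVP//B3LYP-D3(BJ)/def2-SVP in the gas phase goes up by 1.2 kcal/mol, from 36.8 kcal/mol to 38.0 kcal/mol.

B: Now the transition states. In each member the reacting atoms form a boat ring of six atoms. By bond order is meant the Wiberg bond order in the IAO basis, at B3LYP-D3(BJ)/def2-SVP. With acetyl(methyl)amino on C7, which has come further, O4-C9 or C8-C5?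

A: At the transition state of the acetyl(methyl)amino member, O4-C9 is further along than C8-C5.

B: And with hydroxymethyl on C7?

A: At the transition state of the hydroxymethyl member, C8-C5 is less advanced than O4-C9.

B: How do the two members compare in the extent of those changes?

A: The two members are about the same in the mean share of their change in bond order that the two forming and breaking bonds have made, the share of its change in bond order that C8-C5 has made, the share of its change in bond order that O4-C9 has made and the synchronicity, all at the transition state.

B: Where does the saddle point stand on the path?

A: The transition state is central in both members.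

B: Then the end of the step. The products are `[CH2:9]=[C:7]([CH2:5][CH2:8][CH:3]=[O:4])N(C)C(C)=O` and `[CH2:9]=[C:7](CO)[CH2:5][CH2:8][CH:3]=[O:4]`. In both, C3-O4 rises to a double bond and C9-C7 rises to a double bond, while C8-C3 and C7-C5 each drop to a single bond. What energy does the calculation assign to that change?

A: The reaction energy in electronic energy between the separate, relaxed molecules of the two sides at ωB97M-V/def2-TZVP//B3LYP-D3(BJ)/def2-SVP in the gas phase for the hydroxymethyl member, -19.1 kcal/mol, and that for the acetyl(methyl)amino member, -18.6 kcal/mol, are about the same.

B: And the barriers from the method that gave the geometries?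

A: The barrier in electronic energy above the reactant at its lowest located minimum at B3LYP-D3(BJ)/def2-SVP in the gas phase for the acetyl(methyl)amino member, 32.2 kcal/mol, is higher than that for the hydroxymethyl member, 30.5 kcal/mol.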